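In `CC/[C:1](C)=[S+:8]/[O-:7]` the carbon C1 carries an ethyl and a methyl group and is double-bonded to the sulfur S8, which bears a formal positive charge. S8 also holds the oxygen O7, which bears a formal negative charge. In `[CH:5]#[C:9]C(F)(F)F` the triple bond joins C9, which carries the trifluoromethyl group, to C5, which carries a hydrogen. C5 is therefore the terminal carbon of the alkyne and C9 the internal one. The chain C1, S8, O7 can add across the triple bond in two ways, and either way a ring of five atoms closes, holding C1, S8, O7, C5 and C9. The path called substituted carbon at carbon forms C1-C9 and O7-C5 and leads to `CC[C@:1]1(C)[S:8][O:7][CH:5]=[C:9]1C(F)(F)F`. The path called substituted carbon at oxygen forms C1-C5 and O7-C9 and leads to `CC[C@:1]1(C)[CH:5]=[C:9](C(F)(F)F)[O:7][S:8]1`. In both rings C1-S8 drops to a single bond, and a double bond remains between C5 and C9. The two rings differ in the position of the trifluoromethyl group: its ring carbon is bonded to C1 in the one and to O7 in the other.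

The forecaster reasoned that the trifluoromethyl group would leave C5 the alkyne carbon most exposed to a nucleophilic partner. It thought, probably mistakenly, that the two alkyl groups would make C1 the nucleophilic end of the dipole; that end is more likely the oxygen O7. The forecaster reasoned that C1 would face a bare hydrogen across the forming bond on the substituted carbon at oxygen path. It reasoned that the small oxygen O7 would then take the position beside the trifluoromethyl group. The other path should force C1 and its alkyl groups against C9 and the trifluoromethyl group. The forecaster expected that the substituted carbon at oxygen path would have the lower barrier. It guessed a size for the gap as well.

Barriers are counted from the separated molecules; unless something else is named they are given in electronic energy, in the gas phase, at ωB97M-V/def2-TZVP//B3LYP-D3(BJ)/def2-SVP. The blind forecast that the substituted carbon at oxygen path would have the lower barrier does not hold: the barrier in electronic energy above the separated molecules at ωB97M-V/def2-TZVP//B3LYP-D3(BJ)/def2-SVP in the gas phase on the substituted carbon at carbon path, 18.6 kcal/mol, is lower than that on the substituted carbon at oxygen path, 21.5 kcal/mol. On the size of the separation, the blind forecast of 2.5 kcal/mol for the gap by which the substituted carbon at oxygen path would lie below the other, both barriers taken in electronic energy above the separated molecules at ωB97M-V/def2-TZVP//B3LYP-D3(BJ)/def2-SVP in the gas phase, came out 5.4 kcal/mol too large. The substituted carbon at carbon path is favoured over the substituted carbon at oxygen path, of the paths computed, and the barrier in electronic energy above the separated molecules at ωB97M-V/def2-TZVP//B3LYP-D3(BJ)/def2-SVP in the gas phase of the substituted carbon at carbon path lies 2.9 kcal/mol below that of the substituted carbon at oxygen path.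

Each barrier belongs to a transition state in which the reacting atoms form a ring of five atoms, and the bonds to the alkyne carbons can be followed there. Bond orders are Wiberg bond orders in the IAO basis and charges are IAO charges, at B3LYP-D3(BJ)/def2-SVP. The transition state is early in both paths. In the structure that joins C1 to C9, C1-C9 has made 26% of its change in bond order at the transition state of the substituted carbon at carbon path, and O7-C5 has made 32% of its change in bond order. The two alkyne carbons of that structure carry a charge of -0.20 e on C9 and a charge of -0.06 e on C5.

The rival structure joins C1 to C5. There C1-C5 has made 32% of its change in bond order at the transition state of the substituted carbon at oxygen path, and O7-C9 has made 27% of its change in bond order. Its two alkyne carbons carry a charge of -0.22 e on C5 and a charge of -0.02 e on C9. The atoms of the sulfur-bearing partner can be set side by side as well: the two paths are about the same in the charge on C1 and the charge on O7, all at the transition state.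

Beyond the saddle points lie the two rings themselves. The reaction energy in electronic energy between the separate, relaxed molecules of the two sides at ωB97M-V/def2-TZVP//B3LYP-D3(BJ)/def2-SVP in the gas phase on the substituted carbon at carbon path, -56.6 kcal/mol, is lower than that on the substituted carbon at oxygen path, -53.2 kcal/mol. One further pair of barriers remains to be placed beside the first. The barrier in electronic energy above the separated molecules at B3LYP-D3(BJ)/def2-SVP in the gas phase on the substituted carbon at carbon path, 7.5 kcal/mol, is lower than that on the substituted carbon at oxygen path, 12.1 kcal/mol.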